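`C[C:8]1(C)[C:2](=O)[O:1][C@@H:9]1c1ccncc1`

Let us start with what the drawing gives us. Both molecules carry a four-membered ring, a cyclic ester. Going round it we meet C8 with its two methyl groups, the carbonyl carbon C2, the ring oxygen O1, and C9 with one hydrogen and the group we vary. The step on the board for the 4-pyridyl member is `C[C:8]1(C)[C:2](=O)[O:1][C@@H:9]1c1ccncc1>>C[C:8](C)=[CH:9]c1ccncc1.O=[C:2]=[O:1]`, and for the cyclobutyl member it is `C[C:8]1(C)[C:2](=O)[O:1][C@H:9]1C1CCC1>>C[C:8](C)=[CH:9]C1CCC1.O=[C:2]=[O:1]`. We read the changes off these drawings. C8-C2 breaks and C9-O1 breaks. C8-C9 rises to a double bond, and O1-C2 gains double-bond character as carbon dioxide leaves. The one thing we have changed sits on C9: a 4-pyridyl ring in one member, a cyclobutyl ring in the other. That group stands directly on a carbon that gives up its oxygen and ends in the new double bond.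

From the structures one would expect the group on C9 to matter through that forming double bond. The forecaster reasoned that the 4-pyridyl ring could conjugate with it already at the transition state. The forecaster argued that the saturated cyclobutyl ring would offer no such path. It expected the ring nitrogen to trim the benefit and still leave the 4-pyridyl member with the lower barrier.

Unless something else is named, an energy here is an electronic energy at ωB97M-V/def2-TZVP on geometries from B3LYP-D3(BJ)/def2-SVP in the gas phase, and a barrier is counted from the reactant at its lowest located minimum. The blind forecast that the 4-pyridyl member would have the lower barrier does not hold: the barrier in electronic energy above the reactant at its lowest located minimum at ωB97M-V/def2-TZVP//B3LYP-D3(BJ)/def2-SVP in the gas phase for the 4-pyridyl member, 45.7 kcal/mol, is higher than that for the cyclobutyl member, 40.4 kcal/mol. On the size of the difference, the blind forecast of 3.0 kcal/mol for the gap by which the 4-pyridyl member would lie below the other, both barriers taken in electronic energy above the reactant at its lowest located minimum at ωB97M-V/def2-TZVP//B3LYP-D3(BJ)/def2-SVP in the gas phase, came out 8.3 kcal/mol too large. Stated from one member to the other, the barrier in electronic energy above the reactant at its lowest located minimum at ωB97M-V/def2-TZVP//B3LYP-D3(BJ)/def2-SVP in the gas phase of the cyclobutyl member lies 5.3 kcal/mol below that of the 4-pyridyl member.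

Now we turn to the two transition states and take the breaking bonds one at a time. The bond orders are of Wiberg's kind, in the IAO basis, at B3LYP-D3(BJ)/def2-SVP. The varied group stands on C9. The next bond to ask about is C9-O1, and then C8-C2. C9-O1 is further along than C8-C2 at the transition state of the 4-pyridyl member, and C9-O1 is further along than C8-C2 at the transition state of the cyclobutyl member. Set side by side, the two members are about the same in the C8-C2 distance, the C9-O1 distance, the share of its change in bond order that C8-C2 has made and the share of its change in bond order that C9-O1 has made, all at the transition state. As for the place of the saddle point along the path, the transition state is central in both members.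

Where does the step end? The drawn products are a substituted alkene and carbon dioxide. Counted across the whole step, the reaction energy in electronic energy between the separate, relaxed molecules of the two sides at ωB97M-V/def2-TZVP//B3LYP-D3(BJ)/def2-SVP in the gas phase for the 4-pyridyl member, -9.4 kcal/mol, is lower than that for the cyclobutyl member, -6.9 kcal/mol. Finally we return to the barriers on the geometries themselves, where the barrier in electronic energy above the reactant at its lowest located minimum at B3LYP-D3(BJ)/def2-SVP in the gas phase for the 4-pyridyl member, 39.3 kcal/mol, is higher than that for the cyclobutyl member, 35.5 kcal/mol.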